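`C[N:1]1[C:2](=[O:8])[C:7](=O)[CH:5]=[C:6]1c1cc(F)cc(F)c1`

A: Two bonds have to go, N1-C2 and C2-C7, in `C[N:1]1[C:2](=[O:8])[C:7](=O)[CH:5]=[C:6]1c1cc(F)cc(F)c1>>C/[N:1]=[C:6](\c1cc(F)cc(F)c1)[CH:5]=[C:7]=O.[C-:2]#[O+:8]`. C2 departs with O8 as carbon monoxide, and no new bond forms as drawn.

B: What happens to the rest of the five-membered ring?

A: N1-C6 rises to a double bond, C7-C5 rises to a double bond, and C5-C6 drops to a single bond, while in the departing carbon monoxide C2-O8 rises to a triple bond. The methyl group stays on N1 and the difluorophenyl group stays on C6.

A: As drawn, from left to right, this step is a loss of carbon monoxide from a pyrrole-2,3-dione to an imidoylketene.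

B: How high is the saddle point on the way there? And what happens to that figure when the kind of energy, the level or the medium is changed?

A: Take one convention to start with. The level is ωB97M-V/def2-TZVP//B3LYP-D3(BJ)/def2-SVP in the gas phase and the energies are given in electronic energy, unless something else is named; a barrier is counted from the reactant at its lowest located minimum. The step faces a barrier in electronic energy above the reactant at its lowest located minimum at ωB97M-V/def2-TZVP//B3LYP-D3(BJ)/def2-SVP in the gas phase that comes to 42.7 kcal/mol.

B: That is the bare electronic energy. What comes next on the ladder?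

A: Zero-point energy is the vibrational energy that a molecule keeps even at absolute zero. The calculation places the step at a barrier in electronic energy with zero-point energy above the reactant at its lowest located minimum at ωB97M-V/def2-TZVP//B3LYP-D3(BJ)/def2-SVP in the gas phase that comes to 39.2 kcal/mol. Moving on to enthalpy, the step carries a barrier in enthalpy above the reactant at its lowest located minimum at ωB97M-V/def2-TZVP//B3LYP-D3(BJ)/def2-SVP in the gas phase that comes to 40.0 kcal/mol.

B: And free energy?

A: The harmonic treatment brings a barrier in free energy (harmonic, 1 atm) above the reactant at its lowest located minimum at ωB97M-V/def2-TZVP//B3LYP-D3(BJ)/def2-SVP in the gas phase that comes to 37.9 kcal/mol. With the low modes after Grimme, the same climb comes out as a barrier in free energy (low modes after Grimme, 1 atm) above the reactant at its lowest located minimum at ωB97M-V/def2-TZVP//B3LYP-D3(BJ)/def2-SVP in the gas phase that comes to 38.3 kcal/mol.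

B: What about the standard state?

A: Turning to the other standard state, the harmonic route brings a barrier in free energy (harmonic, 1 M) above the reactant at its lowest located minimum at ωB97M-V/def2-TZVP//B3LYP-D3(BJ)/def2-SVP in the gas phase that comes to 37.9 kcal/mol. The route with the treated low modes brings a barrier in free energy (low modes after Grimme, 1 M) above the reactant at its lowest located minimum at ωB97M-V/def2-TZVP//B3LYP-D3(BJ)/def2-SVP in the gas phase that comes to 38.3 kcal/mol.

B: Now hold the geometries and change the level.

A: With the saddle point and the minima on both sides kept as optimised at B3LYP-D3(BJ)/def2-SVP, the barrier in electronic energy above the reactant at its lowest located minimum in the gas phase comes to 44.8 kcal/mol at B3LYP-D3(BJ)/def2-SVP, 42.6 kcal/mol at B3LYP-D3(BJ)/6-31G(d), 42.3 kcal/mol at M06-2X/6-311+G(d,p), 48.1 kcal/mol at PBE0-D3(BJ)/def2-TZVP and 42.7 kcal/mol at ωB97M-V/def2-TZVP.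

B: How does each one stand against the level of the geometries?

A: Set against B3LYP-D3(BJ)/def2-SVP, B3LYP-D3(BJ)/6-31G(d)//B3LYP-D3(BJ)/def2-SVP lowers the barrier, counted from the reactant at its lowest located minimum, by 2.2 kcal/mol, both in electronic energy in the gas phase.

B: The next one?

A: Set against B3LYP-D3(BJ)/def2-SVP, M06-2X/6-311+G(d,p)//B3LYP-D3(BJ)/def2-SVP lowers the barrier, counted from the reactant at its lowest located minimum, by 2.5 kcal/mol, both in electronic energy in the gas phase.

B: And the remaining one?

A: Set against B3LYP-D3(BJ)/def2-SVP, PBE0-D3(BJ)/def2-TZVP//B3LYP-D3(BJ)/def2-SVP raises the barrier, counted from the reactant at its lowest located minimum, by 3.3 kcal/mol, both in electronic energy in the gas phase.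

B: Last comes the medium. Which shifts does a continuum bring?

A: For one solvent, going from the gas phase to a conductor-like polarizable continuum model of toluene at B3LYP-D3(BJ)/def2-SVP, in electronic energy, raises the barrier, counted from the reactant at its lowest located minimum, by 2.8 kcal/mol. With the second model of that solvent, going from the gas phase to the SMD (solvation model based on density) continuum model of toluene at B3LYP-D3(BJ)/def2-SVP, in electronic energy, raises the barrier, counted from the reactant at its lowest located minimum, by 4.6 kcal/mol.

B: And the other solvent?

A: Here the first model gives this account: going from the gas phase to a conductor-like polarizable continuum model of acetonitrile at B3LYP-D3(BJ)/def2-SVP, in electronic energy, raises the barrier, counted from the reactant at its lowest located minimum, by 5.3 kcal/mol. With the second model, going from the gas phase to the SMD (solvation model based on density) continuum model of acetonitrile at B3LYP-D3(BJ)/def2-SVP, in electronic energy, raises the barrier, counted from the reactant at its lowest located minimum, by 7.0 kcal/mol.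

B: Where does the step lead?

A: The path ends with a reaction energy in electronic energy between the minima at the two ends of the path at B3LYP-D3(BJ)/def2-SVP in the gas phase that comes to 37.2 kcal/mol. The step carries a reaction energy in electronic energy between the minima at the two ends of the path at ωB97M-V/def2-TZVP//B3LYP-D3(BJ)/def2-SVP in the gas phase that comes to 28.1 kcal/mol.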